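`c1csc([C:9]#[N+:3][O-:6])c1.CO[C:4]#[C:1]C`

Let us put the ring on the board: five atoms, C9, N3 and O6 from the one partner, C4 and C1 from the other. We write the whole step out, labels and all: `c1csc([C:9]#[N+:3][O-:6])c1.CO[C:4]#[C:1]C>>CO[c:4]1[o:6][n:3][c:9](-c2cccs2)[c:1]1C`. As drawn, from left to right, this step is a 1,3-dipolar cycloaddition of a nitrile oxide to an alkyne.

We take the left side one molecule at a time. In `c1csc([C:9]#[N+:3][O-:6])c1`, C9 carries the sulfur ring and is triple-bonded to N3. N3 bears the formal positive charge, and O6, bonded to N3, bears the formal negative charge. In `CO[C:4]#[C:1]C`, C4 and C1 are joined by a triple bond; C4 carries the methoxy group and C1 carries the methyl group.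

Now the right side, `CO[c:4]1[o:6][n:3][c:9](-c2cccs2)[c:1]1C`. N3 and O6 are still bonded to each other, and C9 still holds the sulfur ring. C1 is now bonded to C9 and O6 to C4, so the five atoms on the board close a ring. Two bonds form, C9-C1 and O6-C4. The methoxy group stays on C4 and the methyl group stays on C1. C9-N3, triple on the left, is drawn double on the right, and so is C1-C4.

We want two things from the calculation: a place and a sequence. To follow the bonds we need a measure: by bond order is meant the Wiberg bond order in the IAO basis. Unless something else is named, an energy here is an electronic energy at B3LYP-D3(BJ)/def2-SVP in the gas phase and a barrier is counted from the complex of the two partners. The path runs in one stage.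

Where on the path does the transition state lie? The transition state comes at 19% of the stretch of the path in which the bonds change. The saddle point stands at a 17.6 kcal/mol barrier above the complex of the two partners, in electronic energy at B3LYP-D3(BJ)/def2-SVP in the gas phase. Beside it we write a 20.1 kcal/mol barrier above the complex of the two partners, in electronic energy at ωB97M-V/def2-TZVP//B3LYP-D3(BJ)/def2-SVP in the gas phase. Early or late is judged here by the bond orders: on average the two forming bonds have come 17% of their way at the transition state (early under 40%, late over 60%), which makes it early; the place on the way, in per cent of the stretch, is a second measure.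

Our eyes go to C9 and C1, and to O6 and C4. 25% of the way along the stretch of the path in which the bonds change, the electronic energy at B3LYP-D3(BJ)/def2-SVP in the gas phase lies 17.1 kcal/mol above the complex of the two partners; C9-C1 measures 2.17 Å (bond order 0.33), O6-C4 measures 2.40 Å (0.19).

Now to the sequence. Do C9-C1 and O6-C4 change together, or one after the other? Along the path O6-C4 lags behind C9-C1. C9-C1 reaches half of its change at 40% of the stretch of the path in which the bonds change, and O6-C4 reaches half of its change at 61% of that stretch.

We take the same two pairs of atoms again, C9 with C1 and O6 with C4. 98% of the way along the stretch of the path in which the bonds change, the electronic energy at B3LYP-D3(BJ)/def2-SVP in the gas phase lies 65.8 kcal/mol below the complex of the two partners; C9-C1 measures 1.46 Å (bond order 1.17), O6-C4 measures 1.45 Å (1.02).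

From the point at 98% of that stretch the energy has 14.6 kcal/mol yet to fall to the minimum at the product end of the path. For the whole path the calculation finds a reaction energy that comes to -80.4 kcal/mol between the minima at the two ends of the path, in electronic energy at B3LYP-D3(BJ)/def2-SVP in the gas phase.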